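The forecaster pictured the left-hand molecule as a bent, carbene-like dipole. Let us write the whole reaction on the board: `c1ccc([C:5]#[N+:7][CH2-:6])cc1.C[C:3]#[C:8]c1ccoc1>>C[C:3]1=[C:8](c2ccoc2)[C:5](c2ccccc2)=[N:7][CH2:6]1`. The step drawn here, read from left to right, is a 1,3-dipolar cycloaddition of a nitrile ylide to an alkyne. Partner A is `[CH2-:6][N+:7]#[C:5]c1ccccc1`, which bears C5, C6 and N7, and partner B is `C[C:3]#[C:8]c1ccoc1`, which bears C3 and C8.

Let us read the drawing slowly. In partner A, C5 carries the phenyl group and is joined by a triple bond to N7, which bears the positive formal charge. N7 is joined to C6, the methylene end, which bears the negative formal charge. In partner B, C3 carries the methyl group, C8 carries the furyl group, and a triple bond joins them. The two bonds that form are C5-C8 and C6-C3. The product holds a ring of five atoms. In it the drawing has a double bond between C3 and C8 and a double bond between C5 and N7, and C6 stays on N7 as the methylene carbon.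

Now we go back to the forecaster's line of thought. The forecaster reasoned that C5 would be the electrophilic, carbene-type site (probably a mistake, as the nitrile carbon of such an ylide is usually its nucleophilic end) and that the negative charge would gather on C6. It reasoned, again probably mistakenly, that C6 rather than C5 should be the nucleophilic end. On that premise, attack of C6 on C3 would leave charge on C8, and the furyl group could spread that charge by conjugation. Bonding of C5 to C8 would pair the carbene-like centre with the carbon able to take up electron density. The forecaster judged the contact of C5 with C8 to be the stronger of the two. The forecaster expected C5-C8 to be the shorter forming bond at the transition state. It expected C6-C3 to be still long there.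

On the height of the barrier, a nitrile ylide should be a highly reactive dipole with a small frontier-orbital gap toward an alkyne. The forecaster thought an internal alkyne should be somewhat less reactive than a terminal one. It guessed a barrier from those two thoughts. The forecaster concluded that both forming bonds would still be long and the alkyne only slightly bent at the transition state. It concluded that this transition state would be early.

Now we open the calculation and go to the saddle point, one forming bond at a time. The optimised structure has C5-C8 at 2.49 Å at the transition state. The forecast of 2.25 Å for C5-C8 was 0.24 Å too short. On the other side of the ring in the making we read C6-C3 at 2.43 Å. The forecast of 2.85 Å for C6-C3 was 0.42 Å too long. C6-C3 at the transition state, 2.43 Å, is shorter than C5-C8, 2.49 Å. For scale, the finished ring carries C5-C8 at 1.49 Å at the product end of the path and C6-C3 at 1.50 Å.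

Distances tell us where the atoms sit, and next we want the bonding itself, so we fix our terms on the board. Charges are IAO charges and bond orders are Wiberg bond orders in the IAO basis, at B3LYP-D3(BJ)/def2-SVP. The bond order of C5-C8 at the transition state, 0.18, and that of C6-C3, 0.22, are about the same. Two of the old bonds of the partners come in at a C8-C3 bond order of 2.52 at the transition state and a C6-N7 bond order of 1.44. How far have the new bonds come? C5-C8 has covered 17% of the way to its product bond order, and C6-C3 has covered 22% of the way to its product bond order. On average the two forming bonds stand at 19% of their change in bond order. The calculation assigns a synchronicity of 0.87 at the transition state. C6-C3 and C5-C8 are about equally far along at the transition state, and the path runs in one stage. The blind forecast that the transition state would be early holds: this is an early transition state.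

We turn to the frontier orbitals of the two partners. Partner A has the HOMO of partner A at -5.4 eV at B3LYP-D3(BJ)/def2-SVP and the LUMO of partner A at -1.6 eV at B3LYP-D3(BJ)/def2-SVP. Partner B has the HOMO of partner B at -6.1 eV at B3LYP-D3(BJ)/def2-SVP and the LUMO of partner B at -0.3 eV at B3LYP-D3(BJ)/def2-SVP. The gap from the HOMO of partner A to the LUMO of partner B at B3LYP-D3(BJ)/def2-SVP, 5.2 eV, is larger than the gap from the HOMO of partner B to the LUMO of partner A at B3LYP-D3(BJ)/def2-SVP, 4.5 eV. Then we ask what each partner carries at the saddle point. Partner A has given up 0.12 e of charge at the transition state, and partner B has taken up 0.12 e of charge at the transition state.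

That leaves the energies, and their convention goes on the board before any of them. Unless something else is named, an energy here is an electronic energy with zero-point energy at PBE0-D3(BJ)/def2-TZVP on geometries from B3LYP-D3(BJ)/def2-SVP in the gas phase, and a barrier is counted from the separated molecules. Across the whole step the calculation gives a -90.7 kcal/mol reaction energy in electronic energy with zero-point energy between the separate, relaxed molecules of the two sides at PBE0-D3(BJ)/def2-TZVP//B3LYP-D3(BJ)/def2-SVP in the gas phase. Now for the height of the saddle point itself. Keeping the structures of the saddle point and of the minima on both sides as B3LYP-D3(BJ)/def2-SVP gave them, the barrier in electronic energy with zero-point energy above the separated molecules in the gas phase is 7.8 kcal/mol at B3LYP-D3(BJ)/def2-SVP, 6.1 kcal/mol at B3LYP-D3(BJ)/6-31G(d), 10.3 kcal/mol at M06-2X/6-311+G(d,p), 11.6 kcal/mol at M06-2X/def2-TZVP and 8.4 kcal/mol at PBE0-D3(BJ)/def2-TZVP. The blind forecast of 12.0 kcal/mol for the barrier in electronic energy with zero-point energy above the separated molecules at PBE0-D3(BJ)/def2-TZVP//B3LYP-D3(BJ)/def2-SVP in the gas phase was 3.6 kcal/mol too high.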